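`N#C[C@H:4]1[C:7](=O)[CH:1]=[C:9]1C(F)F`

The bonds to be made and broken are C7-C4, which breaks, and C7-C1, C9-C4 and C1-C9, which change their order, in the reaction `N#C[C@H:4]1[C:7](=O)[CH:1]=[C:9]1C(F)F>>N#C/[CH:4]=[C:9](/C(F)F)[CH:1]=[C:7]=O`. As drawn, from left to right, this step is an electrocyclic ring opening of a cyclobutenone to a vinylketene. The reactant is a four-membered carbocycle whose ring runs from C4 to C7, on to C1, on to C9 and back to C4. C7 is the ring carbonyl carbon and carries the oxygen. C1 and C9 share the ring double bond; C1 bears one hydrogen and C9 bears the difluoromethyl group. C4 is the one saturated ring carbon: it bears the cyano group and one hydrogen, is drawn as a stereocentre, and is bonded to both C7 and C9.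

C7-C4 breaks, and this opens the ring. No new bond joins two atoms that were unbonded in the reactant; the other three bonds stay in place with their order changed. C7-C1 rises to a double bond, so C7 ends as the middle carbon of the ketene unit, doubly bonded to C1 and to its oxygen. C9-C4 rises to a double bond, and C1-C9 drops to a single bond. The product is an open chain that runs from the cyano group through C4, C9, C1 and C7 to the oxygen. The stereocentre at C4 is gone, and C4 is now an alkene carbon that still bears the cyano group and its hydrogen. C9 is the branch point, bonded to C4, to C1 and to the difluoromethyl group. As drawn, the cyano group on C4 stands on the same side of C9-C4 as C1 does on C9. Of the four carbons whose bonds change, C4 and C9 are neighbours in both structures and bear the cyano and difluoromethyl groups, C7 bears the oxygen, and C1 bears a hydrogen.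

How far a bond has come means the share that it has made of its change in Wiberg bond order between the path's two ends; energies are electronic, at B3LYP-D3(BJ)/def2-SVP, in the gas phase, counted from the minimum at the reactant end of the path. 21.2 kcal/mol up to the saddle point, -12.4 kcal/mol from end to end of the path. At the saddle point C7-C4 measures 2.16 Å (bond order 0.38). There the breaking bond has come 60% of its way; in its class, 632 steps computed alike, the median is 59% and eight of ten lie between 56% and 63%: this step lies inside that span. Cut in two at their median reaction energy, -1.5 kcal/mol, these steps part so: the half with the lower reaction energies has its saddle points at a median of 58%, the other half at 60%: in this class the bonds have come less far at the saddle points of the steps with the lower reaction energies; this step is of the half with the lower reaction energies. Three classes, computed alike and ordered by their median reaction energies, each with that median and, behind it, the median of how far the bonds have come at its saddle points: a 1,3-dipolar cycloaddition of an azide to an alkyne, 145 steps: -66.6 kcal/mol, 22%; a [3,3]-sigmatropic rearrangement of an allylic cyanate or thiocyanate to an isocyanate or isothiocyanate, 162 steps: -29.8 kcal/mol, 38%; this step's class, 632 steps: -1.5 kcal/mol, 59%. Eight of ten or more of the steps of this step's class keep within 4 points of its median; allow for as much on a next step of the class; less far the lower that next step's reaction energy.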